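Methyl member: `CO[C:2](=[CH2:6])/[CH:9]=[CH:8]/C.[CH2:5]=[CH2:3]>>CO[C:2]1=[CH:9][C@@H:8](C)[CH2:3][CH2:5][CH2:6]1`

Acetoxy member: `CO[C:2](=[CH2:6])/[CH:9]=[CH:8]/OC(C)=O.[CH2:5]=[CH2:3]>>CO[C:2]1=[CH:9][C@@H:8](OC(C)=O)[CH2:3][CH2:5][CH2:6]1`

One class holds both reactions shown: taken from left to right as drawn, either one is a Diels-Alder reaction.

One group separates the two reactions: on C8, the methyl member carries a methyl group and the acetoxy member an acetoxy group, attached through an oxygen. On the left-hand side of each reaction stand two molecules: ethylene, made up of C3 and C5, and a diene whose chain runs C6, C2, C9, C8, with a methoxy group on C2. On the right-hand side stands one molecule, a six-membered ring of C2, C9, C8, C3, C5 and C6. For both members, the right-hand side has two bonds that the left-hand side lacks: C6-C5 and C8-C3. The three double bonds of the left-hand side are gone: C6-C2, C9-C8 and C5-C3 each drop to a single bond. C2-C9, single on the left, rises to a double bond in the ring. The changed group sits directly on C8, an atom whose bonds change, on both sides. On the left, C8 is the end carbon of the diene. On the right, it is a ring carbon bonded to C9 and C3, and it is a stereocentre as drawn.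

Only the kind of energy changes; level and medium stay B3LYP-D3(BJ)/def2-SVP and the gas phase; the structures of reactants and products were optimised once, at B3LYP-D3(BJ)/def2-SVP, and their harmonic frequencies come from that level too; lower means more negative or less positive, and a lower member is named only where the two differ by more than 1.0 kcal/mol; a reaction energy is, for both members, the difference between the separate, relaxed molecules of the two sides, left-hand side subtracted from right-hand side; each free energy is that of ideal gases at 1 atm and 298.15 K; both reactions join two molecules into one; the entropy lost with the free motion of two molecules enters only the free energy, with a plus sign.

Taken in electronic energy, the reaction energy is -46.6 kcal/mol in the methyl member's case and -49.4 kcal/mol in the acetoxy member's; the difference comes to 2.8 kcal/mol, and the lower value belongs to the acetoxy member.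

The reaction energies in free energy are -28.1 kcal/mol (the methyl member) and -30.9 kcal/mol (the acetoxy member), so that the acetoxy member lies 2.8 kcal/mol lower.

The difference, the acetoxy member's reaction energy less the methyl member's, is itself a reaction energy: that of a formal exchange, the acetoxy member's reaction run forwards and the methyl member's run backwards.

The shifts from electronic energy to free energy are +18.5 kcal/mol (the methyl member) and +18.5 kcal/mol (the acetoxy member); the difference is -2.8 kcal/mol both times: unchanged to the tenth.

In this class, where 3,577 pairs of 3,821 reactions are counted, one reaction energy shifts by 18.9 kcal/mol and a pair's difference by 0.4 kcal/mol (median sizes); in eight pairs out of ten the difference changes by 0.8 kcal/mol at most; of 2,301 pairs with a lower member in electronic energy, that member is still the lower in free energy in 2,071, the other one in none, and the call is too close in 230; that count includes this pair.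

In the case of one more pair from this class, carry the difference in electronic energy over unchanged; eight times out of ten the difference in free energy lies within 0.8 kcal/mol of that; the lower member stays the lower in 2,071 of 2,301 pairs that can be ranked; one reaction energy alone shifts by 18.9 kcal/mol in the median, at least double the 0.4 kcal/mol of a difference; what is measured is the change of the kind of energy, not the error of the harmonic treatment.

In this pair the difference is the same to the tenth at both settings, within the rule's 0.8 kcal/mol; the ranking is the same both times: the acetoxy member lies lower in electronic energy and in free energy.

How often such an estimate holds was counted on some computed cases of the class; for further cases it may hold less often.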